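In `c1cc([c:5]c(c1F)OC[CH:1]=[CH2:7])-c1ccc(N2C[C@H](CO)OC2=O)c[n+]1[O-]>>Fc1c2[c:5](c(-c3ccc(c[n+]3[O-])N3C[C@H](CO)OC3=O)cc1)[CH2:7][CH:1]CO2`, C5 is the ring carbon that carries the unpaired electron. One of its neighbours in the benzene ring bears the allyloxy oxygen, and the other bears the pyridine oxide ring; the fluorine sits on the carbon next to the oxygen-bearing carbon. The chain on that oxygen runs through a methylene group to C1, which is double-bonded to the terminal methylene carbon C7. In the drawn product, C7 is bonded to C5, and a new ring contains C5, C7, C1, the methylene carbon, the oxygen and the ring carbon bearing that oxygen. C7-C5 forms, nothing is drawn as breaking, and C7-C1 drops to a single bond, with the unpaired electron now on C1. What happens here is a closure of a six-membered ring by an aryl radical at an allyl group. How far apart are C7 and C5 at the saddle, and how long is C7-C1 there? For the double bond of the allyl group, the calculation returns C7-C1 at 1.32 Å at the path's reactant end. The saddle point shows a C7-C5 separation of 2.29 Å at the saddle point and C7-C1 at 1.35 Å at the saddle. The closed ring of the product has C7-C5 measuring 1.51 Å at the product end of the path and C7-C1 at 1.48 Å at the path's product end. How large is the barrier, and what energy separates reactant and product? Both energies and geometries were obtained with the neural network potential OrbMol v2. In what comes next, the zero is the path's first minimum, in gas-phase free energy (Grimme's treatment of low modes, at 298 K and 1 atm). The ring closure has a 7.5 kcal/mol barrier. The step as a whole comes with a reaction energy of -37.1 kcal/mol, between the two end minima. The path began from one starting conformer. The potential approximates ωB97M-V/def2-TZVPD.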